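How is the ring in this reaction built, and how high is its barrier: `CCC(=O)[N-:5][N+:8](C)=[CH2:6].Cl[C:9]#[CH:3]>>CCC(=O)[N:5]1[N:8](C)[CH2:6][CH:3]=[C:9]1Cl`?

Two bonds have to be made, C6-C3 and N5-C9, and none breaks outright: C6-N8 drops to a single bond and C3-C9 drops to a double bond. Let us read that off the structures. The nitrogen partner, `[CH2:6]=[N+:8](C)[N-:5]C(=O)CC`, is a chain of three atoms, C6, N8 and N5. C6 is a methylene end joined by a double bond to N8. N8 bears a methyl group and the formal positive charge. N5 bears the formal negative charge and a propanoyl group. The other partner, `[CH:3]#[C:9]Cl`, has two carbons joined by a triple bond: C3 carries the hydrogen and C9 the chlorine.

Now lay the two partners end to end. The chain offers C6 and N5 as its termini, and the triple bond offers C3 and C9. The labels pair C6 with C3 and N5 with C9, so the chlorine lands on the carbon that carries N5. The product, `CCC(=O)[N:5]1[C:9](Cl)=[CH:3][CH2:6][N:8]1C`, has a five-membered ring running N5, N8, C6, C3, C9 and back to N5. In it N8 has three single bonds, to the methyl group, to N5 and to C6, and the formal charges on both nitrogens are gone. C6 is now a methylene group between N8 and C3. The double bond stands between C3 and C9, with the hydrogen on C3 and the chlorine on C9. The propanoyl group stays on N5, and the bond between the two nitrogens stays as drawn. All of these changes belong to one reaction step, so one saddle point separates the two partners from the product. How high does that saddle point stand?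

No structure was relaxed in a solvent: each number there rests on single points at the gas-phase geometries and is set against the gas phase; energies are electronic, at B3LYP-D3(BJ)/def2-SVP, the barrier counted from the complex of the two partners; 0.5 kcal/mol or less counts as about the same. The calculation arrives at a barrier of 11.9 kcal/mol in the gas phase for this step. In acetonitrile the conductor-like model raises the barrier by 0.3 kcal/mol and SMD lowers it by 0.4 kcal/mol: both count as about the same as in the gas phase. In toluene the conductor-like model raises the barrier by 0.3 kcal/mol and SMD lowers it by 0.4 kcal/mol: both count as about the same as in the gas phase. In the conductor-like model the barrier comes out about the same in acetonitrile and in toluene: 0.0 kcal/mol apart. Charges are IAO charges. The labelled atoms are N5 and N8, the two nitrogens of the chain, C6, its methylene carbon, and C3 and C9, the two carbons of the triple bond; at them C6-C3 and N5-C9 form, C6-N8 drops to a single bond and C3-C9 drops to a double bond. At the transition state the labelled atoms bear 0.12 e less charge, signs aside, than at the reactant end of the path. In every 100 steps computed alike whose labelled atoms bear over 0.10 e less charge, signs aside, at the transition state, acetonitrile in the conductor-like model lowers the barrier in 31, raises it in 33 and leaves it about the same in 36: this step belongs to the 36 with about the same barrier; in SMD acetonitrile leaves this step's barrier about the same.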